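Look first at what sits around the reacting atoms in `[H]/N=[C:1](/N)[C:5](=C)[C:2](O)=[O:7]`. C1 is the carbon of an amidine group: it carries an imine nitrogen and an amino nitrogen. Its remaining bond goes to C5. C5 in turn holds a terminal methylene group through a double bond and is bonded to C2, the carbon of a carboxylic acid group. C2 carries a hydroxy group and the carbonyl oxygen O7. So the chain you need to keep in view runs from C1 through C5 and C2 to O7.

What has to happen to reach `[H]/N=[C:1](/N)[O:7][C:2](O)=[C:5]=C`? C1-O7 forms and C1-C5 breaks. C2-O7 drops to a single bond, and C2-C5 rises to a double bond. The amidine carbon leaves carbon and arrives on oxygen, and C5 ends up with a double bond on either side. At the transition state the reacting atoms form a ring of four atoms.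

What would you say from the structures alone? A forecaster who saw only these drawings reasoned that a carbon group shifting through a four-membered ring should be costly, and it expected the loss of conjugation and the unusual product to add to that cost. The forecaster argued that the two nitrogens should make C1 a good target for the lone pair of O7, so it expected the oxygen attack to run ahead of the cleavage. The forecaster judged that the product should lie above the reactant, and it therefore expected a late transition state. It also expected a single stage through one saddle point.

Now walk the path. Two conventions before any number: the level is B3LYP-D3(BJ)/def2-SVP in the gas phase and the energies are given in electronic energy, unless something else is named; a barrier is counted from the minimum at the reactant end of the path, and bond orders are Wiberg bond orders in the IAO basis.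

Start near the reactant end and watch the two bonds at C1: 23% into the stretch of the path in which the bonds change, the electronic energy at B3LYP-D3(BJ)/def2-SVP in the gas phase stands at 50.0 kcal/mol above the minimum at the reactant end of the path; C1-O7 is 2.28 Å long (bond order 0.04), C1-C5 is 1.88 Å long (0.77).

Where is the top? In the calculation, the transition state lies at 66% of the stretch of the path in which the bonds change. The climb to it comes out as a barrier of 86.5 kcal/mol in electronic energy above the minimum at the reactant end of the path at B3LYP-D3(BJ)/def2-SVP in the gas phase. A second energy on the same geometries gives a barrier of 88.9 kcal/mol in electronic energy above the minimum at the reactant end of the path at ωB97M-V/def2-TZVP//B3LYP-D3(BJ)/def2-SVP in the gas phase. On the height, the blind forecast of 54.0 kcal/mol for the barrier in electronic energy above the minimum at the reactant end of the path at B3LYP-D3(BJ)/def2-SVP in the gas phase came out 32.5 kcal/mol too low.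

Which of the two bonds at C1 has come further there? C1-C5 is further along than C1-O7 at the transition state. You can locate each bond on the path as well: C1-C5 reaches half of its change at 47% of the stretch of the path in which the bonds change, while C1-O7 reaches half of its change at 71% of that stretch. As for the sequence: the blind forecast that C1-O7 would change before C1-C5 along the path does not hold: along the path C1-O7 lags behind C1-C5. The forecast that the transition state would be late does not hold: judged by how far the bond changes have come, the transition state is central.

Does the path pause anywhere between the two changes? The forecast that the path would run in one stage holds: along the path the bonds change in one stage.

Finally go to the product end and look once more at C1 and its two partners: 99% into the stretch of the path in which the bonds change, the electronic energy at B3LYP-D3(BJ)/def2-SVP in the gas phase stands at 64.1 kcal/mol above the minimum at the reactant end of the path; C1-O7 is 1.47 Å long (bond order 0.84), C1-C5 is 2.60 Å long (0.01).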